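The question: what barrier does the step `CC1C[CH:7](C)[C:6]1=O.O=[C:1]=[O:9]>>CC1C[CH:7](C)[C:1](=O)[O:9][C:6]1=O` have in each of two kinds of calculation, where does it stand among the steps of its class, and what is to be allowed for on a next step of that class? Read off the drawing, C6 is the carbonyl carbon of the ketone `CC1C[CH:7](C)[C:6]1=O`, and C7, the ring carbon next to it, bears a methyl group and one hydrogen. In this step, as in every member of its class, a carbon-carbon bond forms, a carbon-oxygen bond forms, a carbon-carbon bond breaks and a carbon-oxygen double bond becomes a single bond; the members are steps that start from two molecules, all from a public data set and recomputed here. Membership goes by the changing bonds and by which of them share an atom, not by what else the molecules bear; the largest member has 10 non-hydrogen atoms. The ketone is a cyclobutanone, and its ring holds four carbons. C6 has a second ring neighbour that also bears a methyl group and one hydrogen. A methylene carbon joins that neighbour to C7. The other molecule, `O=[C:1]=[O:9]`, is carbon dioxide: its central carbon C1 bears O9 and a second oxygen, each by a double bond, and no hydrogen. C7-C6 breaks, and the ketone's ring opens at that bond. C7-C1 forms, joining the methyl-bearing carbon to the carbon of carbon dioxide. C6-O9 forms, joining the carbonyl carbon of the ketone to an oxygen of carbon dioxide. C1-O9 drops to a single bond. At the saddle point the reacting atoms C7, C1, O9 and C6 form a ring of four atoms. The product `CC1C[CH:7](C)[C:1](=O)[O:9][C:6]1=O` is a cyclic anhydride with a six-membered ring. O9 now links the two carbonyl carbons C1 and C6, C1 bears C7 and a doubly bonded oxygen, and C6 bears the second methyl-bearing carbon and its own doubly bonded oxygen. Both barriers are electronic energies in the gas phase, counted from the separated molecules, on geometries from B3LYP-D3(BJ)/def2-SVP. This step's barrier reads 63.0 kcal/mol at B3LYP/def2-SVP and 56.6 kcal/mol at B3LYP-D3(BJ)/def2-SVP, a move by -6.4 kcal/mol. That move has a median of -5.4 kcal/mol in its class (73 steps computed alike) and runs from -7.3 kcal/mol to -4.3 kcal/mol in eight of ten: this step lies inside that span. The rule to carry over to a next step of this class computed alike: barrier at B3LYP/def2-SVP plus the class's median gives the barrier at B3LYP-D3(BJ)/def2-SVP, within 1.9 kcal/mol for eight of ten or more of the steps counted. With nothing added this step's barriers at B3LYP/def2-SVP and at B3LYP-D3(BJ)/def2-SVP lie 6.4 kcal/mol apart; with the median added the sum reads 57.6 kcal/mol and misses by 1.0 kcal/mol: within the allowance. The 73 steps counted include this step.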